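Exam question: along the path of `CC[C:7]#[N+:4][N-:6]C.C[C:5](C1CC1)=[CH2:9]>>CC[C:7]1=[N:4][N:6](C)[CH2:9][C@@:5]1(C)C1CC1`, which bonds change, how high is the barrier, and where does the transition state lie?

One reactant, `CC[C:7]#[N+:4][N-:6]C`, is a chain of three reacting atoms: C7 carries an ethyl group and is joined by a triple bond to N4, which has a formal positive charge, and N4 is joined to N6, which carries a methyl group and a formal negative charge. The other reactant, `C[C:5](C1CC1)=[CH2:9]`, has a double bond between C5 and C9: C5 carries a methyl group and a cyclopropyl group, and C9 is a methylene end with two hydrogens and no further substituent. The step drawn here, read from left to right, is a 1,3-dipolar cycloaddition of a nitrile imine to an alkene.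

The product, `CC[C:7]1=[N:4][N:6](C)[CH2:9][C@@:5]1(C)C1CC1`, shows what must change. Two bonds form, C7-C5 and N6-C9, and they close a five-membered ring of C7, N4, N6, C9 and C5. In that ring C5-C9 drops to a single bond, and C7-N4 is drawn as a double bond, where the reactant has it triple. The formal charges on N4 and N6 are gone in the product, where N6 has single bonds to N4, C9 and its methyl group. C5 there has four carbon neighbours: C7, C9, the methyl carbon and the cyclopropyl carbon.

What remains open cannot be read off the drawing: the height of the barrier and the place of the transition state on the path. For what comes next, unless something else is named, an energy here is an electronic energy at B3LYP-D3(BJ)/def2-SVP in the gas phase and a barrier is counted from the complex of the two partners, and the bond orders are of Wiberg's kind, in the IAO basis.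

The two pairs of atoms to watch are C7 with C5 and N6 with C9. 3% into the stretch of the path in which the bonds change, the electronic energy at B3LYP-D3(BJ)/def2-SVP in the gas phase stands at 5.0 kcal/mol above the complex of the two partners; C7-C5 is 2.68 Å long (bond order 0.05), N6-C9 is 2.72 Å long (0.06).

Where on the path does the transition state lie? 35% of the stretch of the path in which the bonds change lies before the transition state.

How high does it stand? The climb to it comes out as a barrier of 9.1 kcal/mol above the complex of the two partners, in electronic energy at B3LYP-D3(BJ)/def2-SVP in the gas phase, beside a barrier of 11.8 kcal/mol above the complex of the two partners, in electronic energy at ωB97M-V/def2-TZVP//B3LYP-D3(BJ)/def2-SVP in the gas phase.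

Is the transition state early or late? Early or late is judged here by the bond orders: on average the two forming bonds have come 24% of their way at the transition state (early under 40%, late over 60%), which makes it early; the place on the way, in per cent of the stretch, is a second measure. Along the path the bonds change in one stage.

The same two pairs, C7 with C5 and N6 with C9, now come up once more. 97% into the stretch of the path in which the bonds change, the electronic energy at B3LYP-D3(BJ)/def2-SVP in the gas phase stands at 39.9 kcal/mol below the complex of the two partners; C7-C5 is 1.67 Å long (bond order 0.90), N6-C9 is 1.64 Å long (0.91). The path goes on beyond the point at 97% of that stretch: the energy there is still 19.0 kcal/mol above the minimum at the product end of the path. The calculation finds a reaction energy of -58.9 kcal/mol between the minima at the two ends of the path, in electronic energy at B3LYP-D3(BJ)/def2-SVP in the gas phase.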